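The two reactants, `F[C:9]1=[CH:6][CH2:4][CH:3]=[CH:5][CH2:8]1` and `COC(=O)c1ccc([C:9]2=[CH:6][CH2:4][CH:3]=[CH:5][CH2:8]2)cc1`, differ in one group, and that group sits on C9. The fluoro member carries a fluorine atom there, while the 4-(methoxycarbonyl)phenyl member carries an aryl ring bearing an ester group. In both rings C4 and C8 are the saturated carbons: H4 stands on C4 and H8 on C8. H4-C4 and C8-H8 break, and H4-H8 forms, which leaves `F[c:9]1[cH:6][cH:4][cH:3][cH:5][cH:8]1` or `COC(=O)c1ccc(-[c:9]2[cH:6][cH:4][cH:3][cH:5][cH:8]2)cc1` beside a hydrogen molecule. C9 is bonded to C6 and C8, so the varied group stands next to a carbon that loses a hydrogen.

The forecaster reasoned that the aryl group would conjugate with the ring. It expected that group to share only the C9-C6 double bond in the reactant and to begin to feel the whole delocalized ring at the transition state. It reasoned that this should stabilize the transition state a little more than the reactant and should lower the barrier. The forecaster thought fluorine would be comfortable on the isolated double bond and would gain little from the developing ring. It also expected the inductive pull of fluorine to stiffen C8-H8 slightly. The forecaster expected the aryl member to have the lower barrier, with a small separation between the two. It reasoned that neither group would sit directly on a breaking bond.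

Barriers are counted from the reactant at its lowest located minimum; unless something else is named they are given in electronic energy, in the gas phase, at ωB97M-V/def2-TZVP//B3LYP-D3(BJ)/def2-SVP. The blind forecast that the 4-(methoxycarbonyl)phenyl member would have the lower barrier holds: the barrier in electronic energy above the reactant at its lowest located minimum at ωB97M-V/def2-TZVP//B3LYP-D3(BJ)/def2-SVP in the gas phase for the 4-(methoxycarbonyl)phenyl member, 49.4 kcal/mol, is lower than that for the fluoro member, 53.7 kcal/mol. Set one member against the other, the barrier in electronic energy above the reactant at its lowest located minimum at ωB97M-V/def2-TZVP//B3LYP-D3(BJ)/def2-SVP in the gas phase of the 4-(methoxycarbonyl)phenyl member lies 4.3 kcal/mol below that of the fluoro member. The blind forecast of 1.2 kcal/mol for the gap by which the 4-(methoxycarbonyl)phenyl member would lie below the other, both barriers taken in electronic energy above the reactant at its lowest located minimum at ωB97M-V/def2-TZVP//B3LYP-D3(BJ)/def2-SVP in the gas phase, came out 3.1 kcal/mol too small.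

The transition states come next. C8-H8 is the bond beside the varied group, and H4-C4 is its counterpart at the other saturated carbon. Bond orders are Wiberg bond orders in the IAO basis, at B3LYP-D3(BJ)/def2-SVP. Read bond by bond, at the transition state of the fluoro member, C8-H8 and H4-C4 are about equally far along; at the transition state of the 4-(methoxycarbonyl)phenyl member, H4-C4 and C8-H8 are about equally far along. For the forming and breaking bonds as a set, the two members are about the same in the mean share of their change in bond order that the three forming and breaking bonds have made, the share of its change in bond order that H4-H8 has made, the share of its change in bond order that H4-C4 has made, the share of its change in bond order that C8-H8 has made and the synchronicity, all at the transition state. On the position of the saddle point along the path, the transition state is central in both members.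

Where the step ends is a separate question, and there the reaction energy in electronic energy between the separate, relaxed molecules of the two sides at ωB97M-V/def2-TZVP//B3LYP-D3(BJ)/def2-SVP in the gas phase for the fluoro member, 2.4 kcal/mol, is higher than that for the 4-(methoxycarbonyl)phenyl member, 0.6 kcal/mol. For the level of the geometries, the barrier in electronic energy above the reactant at its lowest located minimum at B3LYP-D3(BJ)/def2-SVP in the gas phase for the fluoro member, 50.2 kcal/mol, is higher than that for the 4-(methoxycarbonyl)phenyl member, 46.2 kcal/mol.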